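Two groups sit on the five-membered carbon ring of this step, `Fc1cc(F)cc([C:1]2=[CH:3][CH:8]=[CH:7][C@@H:9]2[SiH3:6])c1>>Fc1cc(F)cc([C:1]2=[CH:9][C@@H:7]([SiH3:6])[CH:8]=[CH:3]2)c1`: a silyl group on C9 and, on the neighbouring C1, a phenyl ring that carries two fluorine atoms, both meta to its point of attachment. C9 is the one saturated ring carbon in the reactant: it holds the silyl group and one hydrogen, and it is bonded to C1 on one side and to C7 on the other. Two double bonds complete the ring, one between C1 and C3 and one between C7 and C8, so the ring is a cyclopentadiene. The product `Fc1cc(F)cc([C:1]2=[CH:9][C@@H:7]([SiH3:6])[CH:8]=[CH:3]2)c1` is again a cyclopentadiene built from the same five ring carbons, and an isomer of the reactant `Fc1cc(F)cc([C:1]2=[CH:3][CH:8]=[CH:7][C@@H:9]2[SiH3:6])c1`. Its silicon atom stands on C7, the ring neighbour of C9 other than C1, and C7 is now the saturated carbon, with the silyl group and one hydrogen. The saturated ring carbon is a stereocentre on both sides.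

Reading across the two structures, Si6 leaves one ring carbon for the next one along. Si6-C9 breaks and Si6-C7 forms. The double bonds rearrange around the ring: C9-C1 rises to a double bond, C8-C3 rises to a double bond, C7-C8 drops to a single bond and C3-C1 drops to a single bond. The ring bond between C9 and C7 is single on both sides, and every ring carbon carries as many hydrogens in the product as in the reactant, so the silyl group is the one substituent that changes place. The aryl group stays on C1. In the reactant the silyl-bearing carbon is bonded directly to C1; in the product C9 stands between C1 and the silyl-bearing C7.

How high is the barrier for Si6 to pass from C9 to C7? No structure was relaxed in a solvent: each number there rests on single points at the gas-phase geometries and is set against the gas phase; energies are electronic, at B3LYP-D3(BJ)/def2-SVP, the barrier counted from the minimum at the reactant end of the path; 0.5 kcal/mol or less counts as about the same. For this passage of the silyl group, the calculation finds a barrier of 14.5 kcal/mol in the gas phase. For acetonitrile, the conductor-like model lowers the barrier by 0.2 kcal/mol; SMD lowers it by 0.3 kcal/mol: both count as about the same as in the gas phase. For toluene, the conductor-like model lowers the barrier by 0.1 kcal/mol; SMD lowers it by 0.1 kcal/mol: both count as about the same as in the gas phase. In the conductor-like model the barrier comes out about the same in acetonitrile and in toluene: 0.1 kcal/mol apart. The charges are IAO charges. The labelled atoms are the silicon atom Si6 of the silyl group and the five ring carbons C1, C3, C7, C8 and C9: Si6-C9 breaks, Si6-C7 forms, C9-C1 and C8-C3 rise to double bonds, and C7-C8 and C3-C1 drop to single bonds. Signs aside, the labelled atoms bear about as much charge at the transition state as at the reactant end of the path. In every 100 steps computed alike whose labelled atoms bear about as much charge, signs aside, at the transition state, acetonitrile in the conductor-like model lowers the barrier in 51, raises it in 16 and leaves it about the same in 33: this step belongs to the 33 with about the same barrier; in SMD acetonitrile leaves this step's barrier about the same.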